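Which bonds have to be made and broken, by atom label, in `C[C:5]1(C)O[C:8](N)=[N:9][C:1]1=O>>C[C:5]1(C)O[C:8]1(N)[N:9]=[C:1]=O`, and what barrier does this step have? The steps classed with this one are steps that start from one molecule, taken from two public data sets and computed anew; they share one pattern of bonds with it: a carbon-carbon bond forms, a carbon-carbon bond breaks, a carbon-nitrogen single bond becomes a double bond and a carbon-nitrogen double bond becomes a single bond. Membership goes by the changing bonds and by which of them share an atom, not by what else the molecule bears; the largest member has 10 non-hydrogen atoms. The bond to make is C5-C8 and the bond to break is C5-C1. The reactant is a five-membered ring of C5, an oxygen, C8, N9 and C1. C5 carries two methyl groups, and its ring neighbours are the oxygen and C1. C8 carries an amino group, and its ring neighbours are the same oxygen and N9, with a double bond to N9. C1 is a carbonyl carbon with a single bond to N9. C1-N9 rises to a double bond and C8-N9 drops to a single bond. At the saddle point the reacting atoms C5, C8, N9 and C1 form a ring of four atoms. C5 and C8 share the oxygen as a neighbour, so the product has a new three-membered ring of C5, C8 and that oxygen. C8 now bears the amino group and N9 outside this ring. N9 and C1 form an isocyanate group, in which C1 has double bonds to N9 and to its oxygen and has lost its bond to carbon. In this class one molecule passes through the saddle point; level, geometries and harmonic frequencies: B3LYP-D3(BJ)/def2-SVP, gas phase; both barriers count from the minimum at the reactant end of the path. Zero-point energy is what a molecule's vibrations keep at absolute zero; a barrier takes in its change from starting point to saddle point. This step has an electronic barrier of 77.3 kcal/mol; with zero-point energy it stands at 74.6 kcal/mol: a correction of -2.7 kcal/mol. Counted over 139 of the class's steps, the correction has a median of -2.6 kcal/mol; the middle four fifths reach from -3.7 kcal/mol to -1.7 kcal/mol; the step told here lies inside that range. Taking 2.6 kcal/mol off the electronic barrier of each of these steps gave the one with zero-point energy to within 1.1 kcal/mol in at least four cases in five: the margin to keep. Checked on this step itself: 74.7 kcal/mol from the rule, 74.6 kcal/mol from the calculation, a distance of 0.1 kcal/mol, inside the margin.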